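`C[C:8]([CH:5]=[CH2:2])=[CH2:4].C[C:9](c1ccccc1)=[S:7]>>C[C:8]1=[CH:5][CH2:2][S:7][C@@:9](C)(c2ccccc2)[CH2:4]1`

`N#C[C:8]([CH:5]=[CH2:2])=[CH2:4].C[C:9](c1ccccc1)=[S:7]>>C[C@@:9]1(c2ccccc2)[CH2:4][C:8](C#N)=[CH:5][CH2:2][S:7]1`

One class holds both reactions shown: taken from left to right as drawn, either one is a hetero-Diels-Alder reaction of a diene with a thiocarbonyl compound.

Same in both: the thiocarbonyl compound, with C9 double-bonded to S7 and carrying a methyl group and a phenyl ring, and the diene chain C4, C8, C5, C2. The left-hand side of each reaction has two separate molecules, the diene and the thiocarbonyl compound. The right-hand side has one molecule with a ring of six atoms, in the sequence C4, C8, C5, C2, S7, C9. Two bonds form, the same two in both members: C4-C9 and C2-S7. C9-S7 drops to a single bond, and so do C4-C8 and C5-C2. C8-C5 rises to a double bond.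

The one changed group is on C8: a methyl group in the methyl member, a cyano group in the cyano member. On the left-hand side, C8 is an inner carbon of the diene, bonded to C4 and C5. On the right-hand side, the group is on the same atom, now a ring carbon double-bonded to C5 and single-bonded to C4. On each side, the group is attached directly to an atom whose bonds change. That atom is bonded to C4, which carries the new bond to C9, and lies two bonds away from C2, which carries the new bond to S7.

Two reaction energies within 1.0 kcal/mol of each other are too close to call; otherwise the more negative one is named as the lower; a reaction energy is, for both members, the difference between the separate, relaxed molecules of the two sides, left-hand side subtracted from right-hand side; the same structures, those optimised at B3LYP-D3(BJ)/def2-SVP, are used at both levels; what is compared throughout is the electronic reaction energy in the gas phase.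

For the reaction energy at B3LYP/def2-SVP the calculation returns -23.8 kcal/mol for the methyl member and -25.4 kcal/mol for the cyano member; the two differ by 1.6 kcal/mol, with the cyano member the lower.

At B3LYP-D3(BJ)/def2-SVP the methyl member shows a reaction energy of -35.3 kcal/mol, the cyano member one of -37.0 kcal/mol; the cyano member's reaction energy is the lower of the two, by 1.7 kcal/mol.

The difference, the cyano member's reaction energy less the methyl member's, is itself a reaction energy: that of a formal exchange, the cyano member's reaction run forwards and the methyl member's run backwards.

Putting B3LYP-D3(BJ)/def2-SVP in place of B3LYP/def2-SVP shifts the methyl member's reaction energy by -11.5 kcal/mol and the cyano member's by -11.6 kcal/mol; that takes the difference from -1.6 kcal/mol to -1.7 kcal/mol: a change of 0.1 kcal/mol.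

The count for this class covers 32 pairs built from 54 reactions: a reaction energy shifts by 11.6 kcal/mol in the median, a difference by 0.5 kcal/mol (sizes only); eight in ten differences change by 0.7 kcal/mol at most; ranking is possible at B3LYP/def2-SVP for 25 pairs: at B3LYP-D3(BJ)/def2-SVP the ranking comes out the same in 23, opposite in none, too close to call in 2; this pair is one of the pairs counted for the class.

If a further pair from the class is to be judged, carry the difference at B3LYP/def2-SVP over unchanged; eight times out of ten the difference at B3LYP-D3(BJ)/def2-SVP lies within 0.7 kcal/mol of that; the ranking is kept in 23 of 25 ranked pairs; a difference changes by 0.5 kcal/mol in the median, a reaction energy on its own shifts by 11.6 kcal/mol: at least twice as much; whether either level is right in itself, these counts do not say.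

Held against that rule, this pair's difference changes by 0.1 kcal/mol, within the rule's 0.7 kcal/mol; the cyano member stays the lower member, at B3LYP/def2-SVP and at B3LYP-D3(BJ)/def2-SVP.

How often such an estimate holds was counted on some computed cases of the class; for further cases it may hold less often.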